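`Br[C:5]([CH:3]=[CH2:8])=[CH2:9].FC[CH:2]=[O:7]`

I start with what is drawn. Bromine sits on C5, the inner diene carbon next to the methylene end C9. A fluoromethyl group sits on C2, the carbonyl carbon. The reaction as drawn is `Br[C:5]([CH:3]=[CH2:8])=[CH2:9].FC[CH:2]=[O:7]>>FC[C@@H:2]1[CH2:9][C:5](Br)=[CH:3][CH2:8][O:7]1`. As drawn, from left to right, this step is a hetero-Diels-Alder reaction of a diene with a heterodienophile. Two new bonds form: C9-C2 and C8-O7. The product has a six-membered ring with one oxygen in it. C5-C3 rises to a double bond. C9-C5, C3-C8 and C2-O7 each drop to a single bond.

Now the reasoning from the structures alone. The forecaster reasoned that the bromine on C5 would do little to activate or deactivate the diene. The forecaster thought the fluoromethyl group would make the carbonyl a better electrophile than a plain aldehyde. The forecaster argued that a carbonyl should still be a poorer dienophile than an alkene. The forecaster concluded that the barrier should stand above that of a typical activated alkene in the same kind of addition. For the energy of the whole step, the forecaster reasoned that two pi bonds would become two sigma bonds, one of them a strong carbon-oxygen bond. It expected a clearly exothermic step, yet it also expected less release than in an all-carbon case because the carbonyl pi bond given up would be strong.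

So I ask how high the climb is. Here the level is ωB97M-V/def2-TZVP//B3LYP-D3(BJ)/def2-SVP in the gas phase, energies are told in electronic energy and a barrier is measured from the separated molecules, save where something else is named. The calculation gives a barrier that comes to 21.3 kcal/mol above the separated molecules, in electronic energy at ωB97M-V/def2-TZVP//B3LYP-D3(BJ)/def2-SVP in the gas phase. The blind forecast of 25.0 kcal/mol for the barrier in electronic energy above the separated molecules at ωB97M-V/def2-TZVP//B3LYP-D3(BJ)/def2-SVP in the gas phase lies 3.7 kcal/mol over the calculated value.

Next I move the zero. I take the same saddle point and count from the complex, and I get a barrier that comes to 23.8 kcal/mol above the complex of the two partners, in electronic energy at ωB97M-V/def2-TZVP//B3LYP-D3(BJ)/def2-SVP in the gas phase. Then I set the two zeros side by side, and counted from the complex of the two partners the barrier in electronic energy at B3LYP-D3(BJ)/def2-SVP in the gas phase is 4.5 kcal/mol higher than counted from the separated molecules. One caution: in a basis of this size each partner borrows the other's basis functions once the two are close, which lowers the complex and the transition state by a few kcal/mol against the separated molecules (basis-set superposition).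

That settles the zero. I now keep the geometries and change the level. On the geometries optimised at B3LYP-D3(BJ)/def2-SVP, the saddle point's and those of the minima on both sides, the barrier in electronic energy above the separated molecules in the gas phase comes to 15.1 kcal/mol at B3LYP-D3(BJ)/def2-SVP, 17.0 kcal/mol at M06-2X/6-31G(d), 20.9 kcal/mol at M06-2X/def2-TZVP, 13.2 kcal/mol at PBE0-D3(BJ)/def2-SVP and 21.3 kcal/mol at ωB97M-V/def2-TZVP. I take the shifts one at a time. First, going from B3LYP-D3(BJ)/def2-SVP to M06-2X/6-31G(d)//B3LYP-D3(BJ)/def2-SVP, in electronic energy in the gas phase, raises the barrier, counted from the separated molecules, by 1.9 kcal/mol. Then, going from B3LYP-D3(BJ)/def2-SVP to M06-2X/def2-TZVP//B3LYP-D3(BJ)/def2-SVP, in electronic energy in the gas phase, raises the barrier, counted from the separated molecules, by 5.8 kcal/mol. Last, going from B3LYP-D3(BJ)/def2-SVP to PBE0-D3(BJ)/def2-SVP//B3LYP-D3(BJ)/def2-SVP, in electronic energy in the gas phase, lowers the barrier, counted from the separated molecules, by 1.9 kcal/mol.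

Where does the step lead? The path has a reaction energy that comes to -25.6 kcal/mol between the minima at the two ends of the path, in electronic energy at B3LYP-D3(BJ)/def2-SVP in the gas phase. The step shows a reaction energy that comes to -26.8 kcal/mol between the minima at the two ends of the path, in electronic energy at ωB97M-V/def2-TZVP//B3LYP-D3(BJ)/def2-SVP in the gas phase. The molecules show a reaction energy that comes to -31.0 kcal/mol between the separate, relaxed molecules of the two sides, in electronic energy at ωB97M-V/def2-TZVP//B3LYP-D3(BJ)/def2-SVP in the gas phase. The blind forecast of -20.0 kcal/mol for the reaction energy in electronic energy between the separate, relaxed molecules of the two sides at ωB97M-V/def2-TZVP//B3LYP-D3(BJ)/def2-SVP in the gas phase lies 11.0 kcal/mol over the calculated value.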